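Bonds to make, bonds to break: that is where you begin with `C/[C:6](=[N:5]/O)[C:7](=O)[CH:9](C)[CH3:3]>>C[CH:9]=[CH2:3].C[C:6]([NH:5]O)=[C:7]=O`. Steps of two public data sets, computed anew, with the same pattern of forming, breaking and order-changing bonds between the same elements make up its class. So which bonds are they here? N5-H3 forms, C3-H3 breaks and C9-C7 breaks: one new bond and two lost ones, with H3 passing from C3 to N5.

Now look at what you start from, `C/[C:6](=[N:5]/O)[C:7](=O)[CH:9](C)[CH3:3]`. It is a ketone with an oxime on the neighbouring carbon. C7 is the carbonyl carbon, bonded to C6 on one side and to C9 on the other. What does C6 carry? A methyl group, C7, and N5 through a double bond. N5 in turn bears a hydroxyl group, which stays on N5 through the whole step. C9 is the central carbon of an isopropyl group: it bears one hydrogen, one methyl group that takes no part, and C3, the second methyl carbon, which holds H3 as one of its three hydrogens.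

Which atoms do the work? N5, H3, C3, C9, C7 and C6; at the saddle point they form a ring of six atoms.

What comes out? One molecule becomes two. C9-C3 rises to a double bond. That gives `[CH2:3]=[CH:9]C`, propene, with C3 as its methylene end and C9 still bearing its hydrogen and its methyl group. C7-C6 rises to a double bond, and C6-N5 drops to a single bond. That gives `C[C:6](=[C:7]=O)[NH:5]O`, a ketene: C7 bears its oxygen and C6, C6 bears the methyl group, and N5 bears the former H3 and the hydroxyl group.

Electronic energies in the gas phase, barriers from the minimum at the reactant end of the path; both levels on geometries from B3LYP-D3(BJ)/def2-SVP. -1.2 kcal/mol: by so much this step's barrier moves from B3LYP/def2-SVP, 66.3 kcal/mol, to B3LYP-D3(BJ)/def2-SVP, 65.1 kcal/mol. The class's own record, 41 steps computed alike: a median move of -0.8 kcal/mol, eight of ten from -1.3 kcal/mol to -0.3 kcal/mol: this step lies inside that span. A next step of this class computed alike: its barrier at B3LYP/def2-SVP plus the class's median, give or take 0.5 kcal/mol, is what to expect at B3LYP-D3(BJ)/def2-SVP: it held in eight of ten or more of these steps. For this step the sum is 65.5 kcal/mol and the barrier at B3LYP-D3(BJ)/def2-SVP 65.1 kcal/mol: 0.4 kcal/mol apart, within the allowance; with nothing added the two barriers lie 1.2 kcal/mol apart; this step is one of the 41 steps counted.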